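Which bonds change in these two reactions, and what does the calculation find for each of them?

`C#[C:7][CH2:12][CH:11](C)[C:4](C)=O>>C[CH:11]=[CH2:12].C#[C:7][C:4](C)=O` is the first reaction, and `C[C@H:1]([C@H]1CO1)[OH:9]>>C[C:1]([C@H]1CO1)=[O:9].[H][H]` is the second reaction. Let us begin with the named atoms, each in its own molecule as drawn. Take the starting molecule of the first reaction, `C#[C:7][CH2:12][CH:11](C)[C:4](C)=O`, an open chain that bears a ketone and a terminal alkyne and has no ring anywhere. C4 is the carbonyl carbon of the ketone: it bears a doubly bonded oxygen, a methyl group and C11. C11 is the next carbon along the chain, a methine carbon with one hydrogen and a methyl group of its own. C12 is a methylene carbon, the link between C11 and the alkyne. C7 is the inner carbon of the alkyne, triply bonded to the terminal carbon, which carries the alkyne hydrogen and bears no label. Read along the chain, the named atoms run C4, C11, C12, C7, four carbons in a row.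

Now take the starting molecule of the second reaction, `C[C@H:1]([C@H]1CO1)[OH:9]`, a secondary alcohol joined to an epoxide ring. C1 is the carbon that bears the hydroxyl group; its other neighbours are a methyl group, a carbon of the epoxide and H1, the one hydrogen on C1. O9 is the hydroxyl oxygen, and H9 is the hydrogen on O9. The epoxide is a ring of three atoms, two carbons and an oxygen, and none of these atoms bears a label.

Now follow the changes through the first drawing. C4-C7 forms, a new bond between the carbonyl carbon and the inner alkyne carbon. C11-C4 breaks, and the ketone comes off the methine carbon. C12-C7 breaks, and the alkyne comes off the methylene carbon. C11-C12 rises to a double bond. That makes one bond that forms and two that break, and the reacting atoms form a ring of four atoms at the transition state: C4, C7, C12 and C11. At the end two molecules stand where one stood. One is propene, `C[CH:11]=[CH2:12]`, with C11 and C12 as its double bond and the methyl group of C11 still attached. The other is `C#[C:7][C:4](C)=O`, a ketone in which the carbonyl carbon C4 is bonded directly to the alkyne carbon C7; the methyl group on C4 and the terminal alkyne are still there. The ketone and the alkyne stood two carbons apart in the starting chain. They are neighbours in the product, and the two carbons that lay between them have left in propene.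

The second drawing changes a different set of atoms. H1-H9 forms, a new bond between the two named hydrogens. C1-H1 breaks, and O9-H9 breaks. C1-O9 rises to a double bond. Here too one bond forms and two break, and at the transition state the reacting atoms form a ring of four atoms: C1, H1, H9 and O9. At the end stand a ketone, `C[C:1]([C@H]1CO1)=[O:9]`, with C1 as its carbonyl carbon and O9 as its oxygen, and a hydrogen molecule, `[H][H]`, made of H9 and H1. The methyl group and the epoxide ring remain on C1, and the ring stays closed. The drawing marks C1 as a stereocentre in the alcohol and gives it no such mark in the ketone. The other stereocentre, the ring carbon, keeps its mark.

Now set the two drawings side by side. Each starts from one molecule and ends in two. Each has one bond that forms, two that break and one that gains double-bond character, and each passes through a ring of four reacting atoms. The atoms at the changing bonds are another matter. In the first reaction all four are carbons, and the chain comes apart. In the second reaction they are a carbon, an oxygen and two hydrogens, and every carbon keeps the carbon neighbours it started with. The starting molecules differ as well: the first has seven carbons and one oxygen, the second four carbons and two oxygens. Counting the bonds to hydrogen off the drawings gives ten in the first starting molecule and eight in the second. Read against those two drawings, in the second reaction a hydrogen is among the atoms whose bonds form or break, in the first reaction none is; both start from one molecule and end as more than one; the two are paired because their electronic barriers lie within 5.0 kcal/mol, their heavy atoms within three, they share no molecule and are not of one class.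

Each drawing stands for one step, from one starting molecule through one saddle point to two products. Each barrier is counted from the minimum at the reactant end of the path; all stand at ωB97M-V/def2-TZVP on geometries from B3LYP-D3(BJ)/def2-SVP in the gas phase. A frequency calculation at B3LYP-D3(BJ)/def2-SVP gives the zero-point and thermal terms; the temperature is 298.15 K. From electronic energy to free energy, the first reaction's barrier in kcal/mol reads 92.0 (electronic energy), 89.1 (zero-point energy added), 89.0 (enthalpy), 89.7 (free energy, harmonic, 1 atm), 89.4 (free energy, low modes after Grimme, 1 M). The second reaction's barrier in kcal/mol: electronic energy 92.3; with zero-point energy 86.1; enthalpy 86.0; free energy (harmonic, 1 atm) 86.2; free energy (low modes after Grimme, 1 M) 86.1.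

The left side of each drawing bears a single molecule. Moving the standard state from 1 atm to 1 M leaves both free-energy barriers as they are: in each reaction one species goes in and one saddle point comes out. Apart from the standard state, the last step moves the first reaction's barrier by about -0.3 and the second's by about 0.0 kcal/mol: the low modes' treatment after Grimme.

The two barriers, within 1.0 kcal/mol of each other in electronic energy, lie 3.3 kcal/mol apart in free energy (low modes after Grimme, 1 M), the first reaction's the higher. Step by step, the first reaction's barrier less the second's changes by +3.3 with zero-point energy, by 0.0 on the way to enthalpy, by +0.5 on the way to free energy and by -0.2 kcal/mol in the last step: together +3.6 kcal/mol, from -0.3 kcal/mol in electronic energy to +3.3 kcal/mol in free energy (low modes after Grimme, 1 M); a plus raises the first reaction's barrier against the second's. Of the four steps zero-point energy moves the gap most; in 81 of every 100 pairs of this kind (a hydrogen at the changing bonds in one reaction alone; both from one molecule to more than one) drawn as this one is, computed alike, in which one step leads at all, the same step leads. Zero-point energy shifts the second reaction's barrier by -6.2 and the first reaction's by -2.9 kcal/mol; 3.3 kcal/mol lies between the two steps, and the lower one is the second reaction's.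

C1-H1 joins H1 to the carbon that bears the hydroxyl group, the methyl group and the epoxide ring in the alcohol as drawn. Reaction by reaction, the first reaction has ten modes above 2,500 cm-1 in the reactant and ten at the saddle point; the second has eight and six; in both the first count equals the number of bonds to hydrogen atoms; the second reaction has two such modes fewer at its saddle point and two bonds to hydrogen that break, C1-H1 and O9-H9; the first reaction has none fewer and none that breaks. For the stretches of the bonds to hydrogen and for everything else in the two molecules, of the two zero-point steps the modes above 2,500 cm-1 give +0.5 in the first reaction and -9.7 kcal/mol in the second, 10.2 kcal/mol apart, the lower in the second reaction; all other modes together give -3.4 in the first and +3.5 kcal/mol in the second. Our own pair has its two named hydrogens in the alcohol of the second reaction, and as in 82 of 100 pairs of this kind, the reaction with a hydrogen among the atoms whose bonds form or break has the lower zero-point step; this share is counted over all pairs of the kind, and asks only which zero-point step is the lower. The modes above 2,500 cm-1 are the stretches of the bonds to hydrogen; in the second reaction the two bonds to hydrogen that break have no such stretch at the saddle point, and these stretches' zero-point energy comes off the barrier; the modes above 2,500 cm-1 put 10.2 kcal/mol between the two zero-point steps, and all other modes together take back 6.9 kcal/mol of it.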